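The forecaster thought first of the bicyclic frame and its two azo bridges. The step as drawn is `CCC[C@@:6]12C(OC)=[CH:2][C@@H:5]([N:1]=[N:3]1)[N:10]=[N:4]2>>CCC[c:6]1c(OC)[cH:2][cH:5][n:1][n:3]1.[N:10]#[N:4]`.

The step drawn here, read from left to right, is a retro-Diels-Alder loss of dinitrogen from the bicyclic adduct of an azine and an alkyne.

What can be read off the drawing? C6 carries the propyl chain and is joined to N3, N4 and the carbon that bears the methoxy group. C5 carries a hydrogen and is joined to N1, N10 and C2. These two bridgeheads are linked by three bridges of two atoms each: the alkene carbons, the pair N1 and N3, and the pair N4 and N10. Two bonds break, C6-N4 and N10-C5. The pair N4 and N10 leaves as `N#N`, and the six-membered ring of `CCCc1nnccc1OC` stays behind.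

What should such a structure do? The forecaster reasoned that two strong pulls should act on this step, the release of dinitrogen and the gain of an aromatic ring. It expected so strongly favoured a step to cross its saddle early, while the structure should still look like the reactant. It reasoned that the gain of the ring should lower the barrier to losing dinitrogen. Both breaking bonds should be stretched only moderately past a single bond at that saddle. The forecaster reasoned that the methoxy group next to C6 should help C6-N4 let go. It expected less help at the hydrogen-bearing C5, and it pictured C6-N4 slightly longer than N10-C5.

How long are the breaking bonds at the transition state? For the bond at the propyl-bearing bridgehead, the calculated path starts with C6-N4 measuring 1.53 Å at the reactant end of the path and passes through C6-N4 measuring 1.68 Å at the transition state. The forecast of 2.15 Å for C6-N4 is 0.47 Å longer than the calculated value. For the other breaking bond, the path starts with N10-C5 measuring 1.52 Å at the reactant end of the path and passes through N10-C5 measuring 1.68 Å at the transition state. The forecast of 2.08 Å for N10-C5 is 0.40 Å longer than the calculated value.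

How far has the bonding changed at that point? The charges are IAO charges and the bond orders are of Wiberg's kind, in the IAO basis, at B3LYP-D3(BJ)/def2-SVP. The optimised transition state has C6-N4 with a bond order of 0.71 at the transition state and N10-C5 with a bond order of 0.72. The departing pair of nitrogens has N4-N10 with a bond order of 2.19. Inside the ring that stays, the structure shows C6-N3 with a bond order of 1.03, C5-N1 with a bond order of 1.04 and C5-C2 with a bond order of 1.08. The azo unit of that ring has N1-N3 with a bond order of 1.82.

Where on the path does this structure stand? C6-N4 has made 21% of its change in bond order, and N10-C5 has made 21% of its change in bond order. On average the two breaking bonds stand at 21% of their change in bond order. The blind forecast that the transition state would be early holds: the transition state is early.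

And the timing of the two bonds? C6-N4 and N10-C5 are about equally far along at the transition state, with a synchronicity of 1.00 at the transition state. Along the path N10-C5 and C6-N4 change together, and the path has a single stage.

What happens to the charge on the departing nitrogens? The path has -0.09 e on N4 at the reactant end of the path and -0.06 e on N4 at the transition state. Its partner in the departing pair has -0.08 e on N10 at the reactant end of the path and -0.05 e on N10 at the transition state.

That leaves the energy of the step. The level is PBE0-D3(BJ)/def2-TZVP//B3LYP-D3(BJ)/def2-SVP in the gas phase, the energies are given in electronic energy and a barrier is counted from the reactant at its lowest located minimum, unless something else is named. The balance between the two sides of the equation comes out as a reaction energy of -56.7 kcal/mol between the separate, relaxed molecules of the two sides, in electronic energy at PBE0-D3(BJ)/def2-TZVP//B3LYP-D3(BJ)/def2-SVP in the gas phase.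

How high is the way over the transition state? The bicyclic molecule faces a barrier that comes to 2.0 kcal/mol above the reactant at its lowest located minimum, in electronic energy at PBE0-D3(BJ)/def2-TZVP//B3LYP-D3(BJ)/def2-SVP in the gas phase. The blind forecast of 13.0 kcal/mol for the barrier in electronic energy above the reactant at its lowest located minimum at PBE0-D3(BJ)/def2-TZVP//B3LYP-D3(BJ)/def2-SVP in the gas phase lies 11.0 kcal/mol over the calculated value.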